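The reaction as drawn is `N#CC[C:4]#[N+:9][S-:5].CO/[CH:6]=[CH:7]/C=O>>CO[C@@H:6]1[S:5][N:9]=[C:4](CC#N)[C@H:7]1C=O`. On the left, C4 carries a methylene group with a cyano group at its end, and C4 is triply bonded to N9, which bears the formal positive charge. N9 in turn carries S5, which bears the formal negative charge. In the second molecule, C6 carries a methoxy group and C7 carries an aldehyde group, and these two carbons share the double bond. Two bonds form, C4-C7 and S5-C6. C4-N9 ends as a double bond in the product, and C7-C6 drops to a single bond. The product `CO[C@@H]1SN=C(CC#N)[C@H]1C=O` contains a five-membered ring of one sulfur, one nitrogen and three carbons.

As drawn, from left to right, this step is a 1,3-dipolar cycloaddition of a nitrile sulfide to an alkene.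

What is open here is a matter of definition as well as of chemistry. How high is the saddle point of this step? And how far does that height depend on the kind of energy in which it is quoted? All the numbers that follow belong to one and the same saddle point.

For this discussion, the level is ωB97M-V/def2-TZVP//B3LYP-D3(BJ)/def2-SVP in the gas phase and the energies are given in electronic energy, unless something else is named; a barrier is counted from the separated molecules. On this convention the calculation finds a 2.6 kcal/mol barrier in electronic energy above the separated molecules at ωB97M-V/def2-TZVP//B3LYP-D3(BJ)/def2-SVP in the gas phase. That bare electronic energy is the starting point for each further kind of energy.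

Zero-point energy is the next term to enter, and the step then has a 3.2 kcal/mol barrier in electronic energy with zero-point energy above the separated molecules at ωB97M-V/def2-TZVP//B3LYP-D3(BJ)/def2-SVP in the gas phase. Stated as a shift, going from electronic energy to electronic energy with zero-point energy at B3LYP-D3(BJ)/def2-SVP in the gas phase moves the barrier, counted from the separated molecules, by 0.6 kcal/mol, which counts as about the same.

The enthalpy of activation is the enthalpy of the saddle point minus that of the separated molecules, with the vibrational and thermal terms and the pressure-volume term included beside the electronic energy. For this kind of energy the step has a 2.8 kcal/mol barrier in enthalpy above the separated molecules at ωB97M-V/def2-TZVP//B3LYP-D3(BJ)/def2-SVP in the gas phase. Stated as a shift, going from electronic energy to enthalpy at B3LYP-D3(BJ)/def2-SVP in the gas phase moves the barrier, counted from the separated molecules, by 0.2 kcal/mol, which counts as about the same.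

Free energy comes next, and the harmonic treatment of the vibrations is the plain form of it. In that form the computed step has a 16.3 kcal/mol barrier in free energy (harmonic, 1 atm) above the separated molecules at ωB97M-V/def2-TZVP//B3LYP-D3(BJ)/def2-SVP in the gas phase. As a shift, going from electronic energy to free energy (harmonic, 1 atm) at B3LYP-D3(BJ)/def2-SVP in the gas phase raises the barrier, counted from the separated molecules, by 13.7 kcal/mol.

The low modes are a separate choice within free energy. With their treatment after Grimme, the step has a 16.9 kcal/mol barrier in free energy (low modes after Grimme, 1 atm) above the separated molecules at ωB97M-V/def2-TZVP//B3LYP-D3(BJ)/def2-SVP in the gas phase. As a shift, going from electronic energy to free energy (low modes after Grimme, 1 atm) at B3LYP-D3(BJ)/def2-SVP in the gas phase raises the barrier, counted from the separated molecules, by 14.3 kcal/mol.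

The standard state is the last choice, and it applies to each treatment of the low modes. The harmonic treatment then gives a 14.4 kcal/mol barrier in free energy (harmonic, 1 M) above the separated molecules at ωB97M-V/def2-TZVP//B3LYP-D3(BJ)/def2-SVP in the gas phase. The treatment after Grimme then gives a 15.0 kcal/mol barrier in free energy (low modes after Grimme, 1 M) above the separated molecules at ωB97M-V/def2-TZVP//B3LYP-D3(BJ)/def2-SVP in the gas phase.

What remains is where the step leads, the ring of the product. The step has a reaction energy in electronic energy between the minima at the two ends of the path at B3LYP-D3(BJ)/def2-SVP in the gas phase that comes to -28.0 kcal/mol. The path shows a reaction energy in electronic energy between the minima at the two ends of the path at ωB97M-V/def2-TZVP//B3LYP-D3(BJ)/def2-SVP in the gas phase that comes to -39.7 kcal/mol.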